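What sits at the reacting atoms here? Look at the reaction as drawn: `[F:6][C:5][F:2].CCCC(C)(C)[C:1]#[CH:8]>>CCCC(C)(C)[C:1]1=[CH:8][C:5]1([F:6])[F:2]`. On the left you have difluorocarbene, whose carbon C5 carries the two fluorine atoms F2 and F6 and nothing else. Beside it stands a terminal alkyne. Its end carbon C8 bears one hydrogen, and its inner carbon C1 is joined to a quaternary carbon that bears two methyl groups and a propyl chain. As drawn, from left to right, this step is an addition of a singlet carbene to an alkyne (a cyclopropene forms). Which bonds change, then? You can read them straight off the labels. Two bonds form, C5-C8 and C5-C1, each running from the carbene carbon to one alkyne carbon. C8-C1, a triple bond in the alkyne, is drawn as a double bond in the product. And what is new in the product? You now have a three-membered ring of C1, C8 and C5, with the double bond inside it and C5 as a ring carbon bearing F2 and F6. Geometries from B3LYP-D3(BJ)/def2-SVP; on them electronic energies in the gas phase, barriers from the separated molecules. This step's barrier is 4.1 kcal/mol at B3LYP-D3(BJ)/def2-SVP and 7.3 kcal/mol at B3LYP-D3(BJ)/def2-TZVP: it moves by +3.2 kcal/mol. For that change the class's median is +2.9 kcal/mol over 112 steps computed alike; eight of ten lie between +2.1 kcal/mol and +3.5 kcal/mol; this step lies inside that span. Take what B3LYP-D3(BJ)/def2-SVP gives for the barrier of a next step computed alike, add the class's median, and the result estimates the B3LYP-D3(BJ)/def2-TZVP barrier within an allowance of 0.8 kcal/mol: eight of ten or more of the steps counted came within the allowance. Left as they are, this step's two barriers are 3.2 kcal/mol apart; the sum comes to 7.0 kcal/mol with the median, 0.3 kcal/mol away: within the allowance. This step is itself among the 112 steps counted.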